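A: How high is the barrier for this addition, and how far does the number differ from one level of theory to another?

B: Let us begin with the bonds that must be made and broken, and read them off the step as drawn: `C[CH:3]=[N+:2]=[N-:7].CN(c1ccccc1)[C:9]#[N:4]>>CN(c1ccccc1)[C:9]1=[N:4][N:7]=[N:2][C@H:3]1C`. Two bonds form, C3-C9 and N7-N4. Nothing in the drawing breaks outright. C3-N2 drops to a single bond, and C9-N4 is drawn triple on the left and double on the right.

Now look at where the atoms sit. C3 is the diazo carbon, carrying a methyl group and a hydrogen, and N7 is the outer end of the chain C3, N2, N7. C9 and N4 are the two atoms of the cyano group, and C9 bears the nitrogen with its methyl and phenyl groups. Joining the two ends of the chain to the two atoms of the cyano group closes a ring of five atoms in the product: C3, N2, N7, N4 and C9. As drawn, from left to right, this step is a 1,3-dipolar cycloaddition of a diazo compound to a nitrile.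

The saddle point and the minima on both sides were optimised at B3LYP-D3(BJ)/def2-SVP, and each of the other levels is a single point on those geometries. So three things are open. How high does the saddle point stand? What is the reaction energy? And how large is the shift when the level changes?

Energies are given in electronic energy at B3LYP-D3(BJ)/def2-SVP in the gas phase, unless something else is named, and a barrier is counted from the separated molecules. For the saddle point, the calculation finds a 16.1 kcal/mol barrier in electronic energy above the separated molecules at B3LYP-D3(BJ)/def2-SVP in the gas phase. The reaction as drawn comes with a -23.3 kcal/mol reaction energy in electronic energy between the separate, relaxed molecules of the two sides at B3LYP-D3(BJ)/def2-SVP in the gas phase.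

Turn now to a single point with another functional and another basis set. The saddle point comes out with a 17.4 kcal/mol barrier in electronic energy above the separated molecules at PBE0-D3(BJ)/def2-TZVP//B3LYP-D3(BJ)/def2-SVP in the gas phase. The reaction as drawn carries a -29.5 kcal/mol reaction energy in electronic energy between the separate, relaxed molecules of the two sides at PBE0-D3(BJ)/def2-TZVP//B3LYP-D3(BJ)/def2-SVP in the gas phase. Going from B3LYP-D3(BJ)/def2-SVP to PBE0-D3(BJ)/def2-TZVP//B3LYP-D3(BJ)/def2-SVP, in electronic energy in the gas phase, raises the barrier, counted from the separated molecules, by 1.3 kcal/mol.

The third level is again a single point, with its own functional and its own basis set. Here the saddle point has a 19.0 kcal/mol barrier in electronic energy above the separated molecules at ωB97X-D/6-311+G(d,p)//B3LYP-D3(BJ)/def2-SVP in the gas phase. For the reaction as drawn, the computed value is a -27.5 kcal/mol reaction energy in electronic energy between the separate, relaxed molecules of the two sides at ωB97X-D/6-311+G(d,p)//B3LYP-D3(BJ)/def2-SVP in the gas phase. Going from B3LYP-D3(BJ)/def2-SVP to ωB97X-D/6-311+G(d,p)//B3LYP-D3(BJ)/def2-SVP, in electronic energy in the gas phase, raises the barrier, counted from the separated molecules, by 2.9 kcal/mol.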